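`COC(OC)[N+:9]([B-:5](F)(F)[CH2:8][CH:1]=[CH2:2])=[CH2:7]>>COC(OC)[N:9]([B:5](F)F)[CH2:7][CH2:2][CH:1]=[CH2:8]`

`CC(C)[N+:9]([B-:5](F)(F)[CH2:8][CH:1]=[CH2:2])=[CH2:7]>>CC(C)[N:9]([B:5](F)F)[CH2:7][CH2:2][CH:1]=[CH2:8]`

Each of the two reactions drawn here, read from left to right, is a transfer of the allyl group from boron to the imine carbon within the adduct of an allylborane with an imine, over a ring of six, giving an aminoborane.

The single change between the two structures is the group on N9: the dimethoxymethyl member has a carbon there bearing two methoxy groups and one hydrogen, and the isopropyl member has a carbon bearing two methyl groups and one hydrogen. The rest of the two drawings is identical, so one account covers both. Each reactant is an overall neutral molecule with two formal charges. B5 is negative and holds two fluorines and an allyl chain, attached through C8 and running on to C1 and C2, with the double bond between C1 and C2. N9 is positive, bonded to B5 and doubly bonded to C7, a methylene end. In each reaction C2-C7 forms and C8-B5 breaks. C1-C8 rises to a double bond, while C2-C1 and N9-C7 each drop to a single bond. The varied group sits on N9, an atom in neither of the two bonds that form or break but next to both C7 and B5. Each product is an uncharged aminoborane: N9 carries the varied group, B5 with its two fluorines, and a four-carbon chain running C7, C2, C1, C8, with a terminal double bond between C1 and C8.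

Both members' barriers are counted from the reactant at its lowest located minimum; which barrier is the lower is said only for gaps over 1.0 kcal/mol; all barriers here come from one level, B3LYP-D3(BJ)/def2-SVP, in the gas phase; both kinds of energy are computed on one set of geometries, optimised at B3LYP-D3(BJ)/def2-SVP, with the harmonic frequencies from there; to get the zero-point-corrected energy, the harmonic vibrations' zero-point energy is added to the electronic energy. Each member's transition state is a boat; the chair paths are not compared here.

The barriers in electronic energy are 9.8 kcal/mol for the dimethoxymethyl member and 12.5 kcal/mol for the isopropyl member; the gap is 2.7 kcal/mol, and the lower barrier is the dimethoxymethyl member's.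

The dimethoxymethyl member comes to a barrier of 10.0 kcal/mol in the zero-point-corrected energy, the isopropyl member to one of 12.8 kcal/mol: the dimethoxymethyl member has the lower barrier, by 2.8 kcal/mol.

The change from electronic energy to the zero-point-corrected energy moves the dimethoxymethyl member's barrier by +0.2 kcal/mol and the isopropyl member's by +0.3 kcal/mol; the isopropyl member's barrier less the dimethoxymethyl member's makes a gap of +2.7 kcal/mol before the change and of +2.8 kcal/mol after, a move of 0.1 kcal/mol.

For the 101 pairs counted in this class, which 97 reactions make up, the same change of the kind of energy moves a barrier by 0.3 kcal/mol in the median and a pair's gap by 0.1 kcal/mol, sizes without sign; eight of ten gaps move by 0.2 kcal/mol or less; of the 71 pairs whose gap is called in electronic energy, the order in the zero-point-corrected energy is the same in 69, the reverse in none and too close to call in 2; the count takes in this pair too.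

With a further pair of the class in view, the gap in electronic energy stands for the gap in the zero-point-corrected energy, give or take 0.2 kcal/mol in eight cases of ten; a barrier by itself moves by 0.3 kcal/mol in the median, at least twice as far as a gap (0.1 kcal/mol); none of these numbers says how accurate the harmonic treatment is.

Here the gap moves by 0.1 kcal/mol, which is within the allowance of 0.2 kcal/mol; and the order stands: the lower barrier is the dimethoxymethyl member's in electronic energy and in the zero-point-corrected energy.

How often such an estimate holds was counted on some computed cases of the class; for further cases it may hold less often.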